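Which bonds have to change when nitrous oxide meets this alkene, and what does the path look like?

Let's start with the bonds to be made, and those can be read straight off the reaction as drawn: `[N-:1]=[N+:3]=[O:5].CC(C)C[CH:4]=[C:2](C)C>>CC(C)C[C@@H:4]1[O:5][N:3]=[N:1][C:2]1(C)C`. Two bonds form, O5-C4 and N1-C2. Each end of the three-atom chain goes to one carbon of the alkene: O5, the oxygen end, goes to C4, and N1, the nitrogen end, goes to C2. In the drawing, C4-C2 drops to a single bond and O5-N3 drops to a single bond. Read the neighbours of each atom with care. C2 carries two methyl groups and no hydrogen; in the new molecule it is bonded to both methyl groups, to C4 and to N1. C4 carries one hydrogen and the branched chain; in the new molecule it is bonded to that hydrogen, to that chain, to C2 and to O5. N3 stands in the middle of the three-atom chain, bonded to N1 and O5 on both sides of the arrow. The starting chain bears a formal positive charge on N3 and a formal negative charge on N1, and the drawn product bears no formal charge. The new ring has five atoms, in the order C4, O5, N3, N1, C2.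

As drawn, from left to right, this step is a 1,3-dipolar cycloaddition of nitrous oxide to an alkene. Along the path the bonds change in one stage.

Two conventions come next. Unless something else is named, barriers are counted from the complex of the two partners and given in electronic energy, in the gas phase, at B3LYP-D3(BJ)/def2-SVP. Bond orders are Wiberg bond orders in the IAO basis and charges are IAO charges.

Now keep your eye on two pairs of atoms, O5 with C4 and N1 with C2. In the calculation, the point at 1% of the stretch of the path in which the bonds change has an electronic energy at B3LYP-D3(BJ)/def2-SVP in the gas phase of 15.3 kcal/mol above the complex of the two partners, with 2.46 Å for O5-C4 (bond order 0.05), 2.46 Å for N1-C2 (0.05).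

Where does the transition state lie? 44% of the stretch of the path in which the bonds change lies before the transition state. And how high is it? The calculation gives a barrier of 27.4 kcal/mol in electronic energy above the complex of the two partners at B3LYP-D3(BJ)/def2-SVP in the gas phase. Right beside it stands a barrier of 31.6 kcal/mol in electronic energy above the complex of the two partners at ωB97M-V/def2-TZVP//B3LYP-D3(BJ)/def2-SVP in the gas phase. How far have the two forming bonds come at that point? Early or late is judged here by the bond orders: on average the two forming bonds have come 39% of their way at the transition state (early under 40%, late over 60%), which makes it early; the place on the way, in per cent of the stretch, is a second measure.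

Now return to O5-C4 and N1-C2 on the other side of the transition state. Along that stretch, the point at 96% of the stretch of the path in which the bonds change has an electronic energy at B3LYP-D3(BJ)/def2-SVP in the gas phase of 2.7 kcal/mol above the complex of the two partners, with 1.60 Å for O5-C4 (bond order 0.82), 1.56 Å for N1-C2 (0.90). The path goes on beyond the point at 96% of that stretch: the energy there is still 6.2 kcal/mol above the minimum at the product end of the path. The step has a -3.5 kcal/mol reaction energy in electronic energy between the minima at the two ends of the path at B3LYP-D3(BJ)/def2-SVP in the gas phase.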